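On the left of `C[S@@:5](=O)[O:4][CH2:1][C:9]#[C:8]c1ccncc1>>C[S@@:5](=O)(=[O:4])[C:8](c1ccncc1)=[C:9]=[CH2:1]`, sulfur S5 carries a methyl group, a doubly bonded oxygen and O4, and O4 is joined to the methylene carbon C1. C1 is bonded to C9, C9 is triply bonded to C8, and C8 carries a pyridine ring through the ring carbon opposite the nitrogen.

The step drawn here, read from left to right, is a [2,3] rearrangement of a propargyl sulfinate to an allenyl sulfone.

What is the molecule on the right? It is a sulfone: S5 carries the methyl group and two doubly bonded oxygens, one of them O4, and its fourth neighbour is C8. C8, C9 and C1 make up the allene, with the pyridine ring at the C8 end and a methylene end at C1.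

Which bonds are new, and which are gone? C8-S5 forms and C1-O4 breaks. C9-C1 rises to a double bond, O4-S5 rises to a double bond, and C8-C9 drops from a triple to a double bond.

What else is there to see at the reacting atoms? S5 is a stereocentre as drawn on the left, and C9 has the two carbons C1 and C8 as its only neighbours. At the transition state, S5, O4, C1, C9 and C8 form a ring of five atoms.

One set of geometries, optimised at B3LYP-D3(BJ)/def2-SVP, serves both levels; electronic energies in the gas phase are used throughout; reaction energies are differences between the reactant and the product, each at its lowest located minimum.

For this step the calculation gives a reaction energy of 1.5 kcal/mol at B3LYP-D3(BJ)/def2-SVP and of -12.0 kcal/mol at B3LYP-D3(BJ)/def2-TZVP; that is a shift of -13.5 kcal/mol; so the reaction energy changes sign with the level.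

Over 78 counted steps of this class, the median shift is -14.3 kcal/mol and eight of ten fall between -15.3 kcal/mol and -13.1 kcal/mol; this step, one of those counted, lies inside that span.

On a further step of the class, the reaction energy at B3LYP-D3(BJ)/def2-TZVP is estimated as the one at B3LYP-D3(BJ)/def2-SVP less 14.3 kcal/mol; 1.2 kcal/mol is the margin (how far that span reaches from its median); it is the shift's spread that the margin measures: how near either level comes to the true value is another matter.

Worked on this step, 1.5 kcal/mol less 14.3 kcal/mol makes -12.8 kcal/mol; at B3LYP-D3(BJ)/def2-TZVP the calculation gives -12.0 kcal/mol; the difference, 0.8 kcal/mol, is inside the margin.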